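`COC[N:4]=[N+:5]=[N-:7].Fc1ccccc1[C:2]#[CH:8]>>COC[n:4]1[n:5][n:7][cH:8][c:2]1-c1ccccc1F`

`C[N:4]=[N+:5]=[N-:7].Fc1ccccc1[C:2]#[CH:8]>>C[n:4]1[n:5][n:7][cH:8][c:2]1-c1ccccc1F`

Each of the two reactions drawn here, read from left to right, is a 1,3-dipolar cycloaddition of an azide to an alkyne.

Constant across both: the alkyne, a terminal one, with hydrogen on C8 and a fluorinated benzene ring on C2. The fluorine sits on the ring carbon right next to the one bonded to C2. Also constant: the azide chain N4, N5, N7, drawn with a positive charge on N5 and a negative charge on N7.

Bond changes, same for both reactions: two bonds form, N4-C2 and N7-C8, and no bond breaks as drawn. That closes a five-membered ring of N4, N5, N7, C8 and C2. C2-C8, drawn triple in the alkyne, and N4-N5 and N5-N7, drawn double in the azide, all stay on as ring bonds, each with its order down.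

The one thing that differs is the group on N4. In the methoxymethyl member, N4 carries a methylene carbon bonded to an oxygen, and that oxygen carries a methyl. In the methyl member, N4 carries a plain methyl. Either way the group sits directly on a reacting atom, N4, one end of the new N4-C2 bond. The oxygen of the methoxymethyl member stands two bonds out from N4.

Products: two triazoles, each with the varied group on N4, the fluorinated benzene ring on the neighbouring C2, and hydrogen on C8.

One set of geometries, from B3LYP-D3(BJ)/def2-SVP, serves both levels; the numbers compared are electronic energies in the gas phase; both members' barriers are counted from the separated molecules; no lower barrier is named where the two lie within 1.0 kcal/mol.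

At B3LYP/def2-SVP the barrier is 20.3 kcal/mol for the methoxymethyl member and 19.4 kcal/mol for the methyl member; the gap, 0.9 kcal/mol, is too close to call.

The barriers at B3LYP-D3(BJ)/def2-SVP are 11.4 kcal/mol for the methoxymethyl member and 12.9 kcal/mol for the methyl member; the methoxymethyl member's is the lower by 1.5 kcal/mol.

With the change of level the methoxymethyl member's barrier moves by -8.9 kcal/mol and the methyl member's by -6.5 kcal/mol; the gap, the methyl member's barrier less the methoxymethyl member's, goes from -0.9 kcal/mol to +1.5 kcal/mol: a move of 2.4 kcal/mol.

Over 420 counted pairs, made of 327 reactions of this class, the same change of level moves a barrier by 6.4 kcal/mol in the median and a pair's gap by 0.6 kcal/mol, sizes without sign; eight of ten gaps move by 1.4 kcal/mol or less; of the 213 pairs whose gap is called at B3LYP/def2-SVP, the order is kept at B3LYP-D3(BJ)/def2-SVP by 163, turned round by 7 and too close to call for 43; this pair is among those counted.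

Should a further pair of this class come up, the estimate of the gap at B3LYP-D3(BJ)/def2-SVP is the gap at B3LYP/def2-SVP, to within 1.4 kcal/mol in eight cases of ten; against a gap's 0.6 kcal/mol, a barrier's own median move is 6.4 kcal/mol: twice as much or more; the 1.4 kcal/mol comes from the spread of the gaps' moves and holds nothing of the error of either level.

For this pair the gap's move is 2.4 kcal/mol: beyond the 1.4 kcal/mol of eight in ten; and an order that cannot be called at B3LYP/def2-SVP is called at B3LYP-D3(BJ)/def2-SVP: the lower barrier is the methoxymethyl member's.

How often such an estimate holds was counted on some computed cases of the class; for further cases it may hold less often.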